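What happens in this step, and how high is its barrier: `c1cc(ccc1-[c:1]1[n:3][n:11][c:10]([n:2][n:5]1)C)C(=O)Nc1sc([C@H]2C(C)([C@@H]2c2cccc3OCCc23)C)cn1.[CH:8](=[CH2:6])OC>>[C@H]1([C@@H](c2cccc3c2CCO3)C1(C)C)c1sc(NC(c2ccc(cc2)[C@:1]23[CH2:6][C@@H:8]([C@@:10](C)([N:11]=[N:3]3)[N:2]=[N:5]2)OC)=O)nc1`?

Begin with what sits on the atoms that react. The substrate holds a six-membered ring of four nitrogens and two carbons. Of those two carbons, C1 carries a benzene ring that links onward to the amide, and C10 carries a methyl group. N5 and N2 join them along one side of the ring, with N3 and N11 along the other. In the methyl vinyl ether, C8 carries the methoxy group, and C6 is the methylene end.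

Read left to right, the step is a cycloaddition of an alkene to a tetrazine, as far as the bicycle that still holds nitrogen.

Two bonds form: C1-C6 and C10-C8. Between the drawn sides, C6-C8 drops to a single bond, while N2-N5 and N3-N11 rise to double bonds.

That leaves several open questions. Do the two new bonds look alike at the transition state? How far has each changed bond moved there? Which partner gives up charge? How large is the barrier?

Take the lengths. C1-C6 at the transition state, 2.00 Å, is shorter than C10-C8, 2.21 Å. For comparison, the bicycle has C1-C6 measuring 1.55 Å at the path's end and C10-C8 measuring 1.56 Å at the product end of the path.

Now the bonding. Bond orders (Wiberg) and charges stem from GFN2-xTB. The two new bonds show a bond order of 0.40 for C1-C6 at the saddle and a bond order of 0.25 for C10-C8. The alkene unit shows a bond order of 1.44 for C6-C8. The nitrogen pairs of the ring show a bond order of 1.54 for N2-N5 and a bond order of 1.56 for N3-N11. On one ring carbon the computation gives a bond order of 1.19 for N5-C1 and a bond order of 1.18 for C1-N3. On the other it has a bond order of 1.24 for C10-N2 and a bond order of 1.24 for C10-N11.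

As for the charge, the methyl vinyl ether has given up electron density at the transition state, and the substrate has taken up electron density at the transition state.

Next comes the energy. Values are gas-phase electronic energy, measured from the separated molecules. The neural network potential OrbMol v2 provided the geometries and energies. The potential approximates ωB97M-V with def2-TZVPD. A small network trained on similar steps at the potential's target DFT level corrected geometries and energies alike. For this step the calculation shows a 14.7 kcal/mol barrier. And where does the step finish? It comes out with a -16.9 kcal/mol reaction energy between the isolated, relaxed molecules of both sides. One initial conformer stands behind the barrier.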